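Study notes, one change on an aldehyde. Groups on the reacting atoms, straight from the drawing: `c1ccc(O[C:9]([CH:2]=[C:5]=[O:7])=[O:1])cc1.COC[CH:8]=[O:4]>>COC[C@@H:8]1[O:1][C:9](Oc2ccccc2)=[CH:2][C:5](=[O:7])[O:4]1`. The ketene partner is `[O:7]=[C:5]=[CH:2][C:9](=[O:1])Oc1ccccc1`. The phenoxy group and the carbonyl oxygen O1 both sit on C9, and C2 joins C9 to the ketene carbon C5, which carries O7. The aldehyde here is `COC[CH:8]=[O:4]`. Its methoxymethyl group sits directly on C8, a reacting atom that ends up bonded to O1. The comparison member is `c1ccc(O[C:9]([CH:2]=[C:5]=[O:7])=[O:1])cc1.[CH2:8]=[O:4]>>c1ccc(O[C:9]2=[CH:2][C:5](=[O:7])[O:4][CH2:8][O:1]2)cc1`. Hydrogen stands on C8 in place of that group, and nothing else differs. Two bonds form, O1-C8 and C5-O4. The product `COC[C@H]1OC(=O)C=C(Oc2ccccc2)O1` holds a six-membered ring.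

From these structures the forecaster pictured O4 attacking C5. The forecaster reasoned that the nucleophilicity of O4 would govern the barrier, with the electrophilicity of C8 counting for less. The forecaster argued that an alkyl-type group on C8 should make that carbon less electrophilic. It thought the ether oxygen would offset this only in part. It also expected the group to take up space near O1 at some penalty. It judged formaldehyde the most electrophilic carbonyl on offer. The forecaster concluded that the hydrogen member should have the lower barrier, and it guessed a size for that gap.

The level is ωB97M-V/def2-TZVP//B3LYP-D3(BJ)/def2-SVP in the gas phase and the energies are given in electronic energy, unless something else is named; a barrier is counted from the separated molecules. The blind forecast that the hydrogen member would have the lower barrier does not hold: the barrier in electronic energy above the separated molecules at ωB97M-V/def2-TZVP//B3LYP-D3(BJ)/def2-SVP in the gas phase for the methoxymethyl member, 2.6 kcal/mol, is lower than that for the hydrogen member, 4.4 kcal/mol. On the size of the gap, the blind forecast of 2.0 kcal/mol for the gap by which the hydrogen member would lie below the other, both barriers taken in electronic energy above the separated molecules at ωB97M-V/def2-TZVP//B3LYP-D3(BJ)/def2-SVP in the gas phase, came out 3.8 kcal/mol too large. Put as one difference between the members, the barrier in electronic energy above the separated molecules at ωB97M-V/def2-TZVP//B3LYP-D3(BJ)/def2-SVP in the gas phase of the methoxymethyl member lies 1.8 kcal/mol below that of the hydrogen member.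

Now the two transition states. By bond order is meant the Wiberg bond order in the IAO basis, by charge the IAO charge, at B3LYP-D3(BJ)/def2-SVP. The transition state is early in both members. The group stands on C8, and O1-C8 is the bond to look at there. The two members are about the same in the share of its change in bond order that O1-C8 has made, the charge on C5 and the charge on O4, all at the transition state. Turning to C5-O4, the share of its change in bond order that C5-O4 has made at the transition state of the hydrogen member, 27%, is smaller than that at the transition state of the methoxymethyl member, 36%. At C8, the atom that carries the group, the charge on C8 at the transition state of the hydrogen member, 0.18 e, is more negative than that at the transition state of the methoxymethyl member, 0.30 e. At the other end of that bond, the charge on O1 at the transition state of the hydrogen member, -0.45 e, is more positive than that at the transition state of the methoxymethyl member, -0.48 e.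

For the whole step, the reaction energy in electronic energy between the separate, relaxed molecules of the two sides at ωB97M-V/def2-TZVP//B3LYP-D3(BJ)/def2-SVP in the gas phase for the methoxymethyl member, -23.0 kcal/mol, is higher than that for the hydrogen member, -24.9 kcal/mol. As a last look at the barriers, the barrier in electronic energy above the separated molecules at B3LYP-D3(BJ)/def2-SVP in the gas phase for the methoxymethyl member, -2.3 kcal/mol, is lower than that for the hydrogen member, -0.3 kcal/mol.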